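`C/[N+:3]([CH2-:2])=[CH:10]/[C:9](C)=[O:4].Br[C:5]#[CH:1]`

Both reactions start from the same alkyne and end in the same kind of ring. The alkyne is `[CH:1]#[C:5]Br`, with bromine on C5 and hydrogen on C1. Its partner carries a chain of three atoms: a methylene end C2 with a formal negative charge, then N3 with a methyl group and a formal positive charge, then C10, joined to N3 by a double bond. As drawn for the acetyl member, the reaction is `C/[N+:3]([CH2-:2])=[CH:10]/[C:9](C)=[O:4].Br[C:5]#[CH:1]>>C[N:3]1[CH2:2][C:5](Br)=[CH:1][C@H:10]1[C:9](C)=[O:4]`. Two bonds form, C2-C5 and C10-C1, and a ring of five atoms closes: N3, C2, C5, C1 and C10. The triple bond C1-C5 becomes a double bond, with bromine still on C5, and the double bond N3-C10 becomes a single bond.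

What differs is one group on C10. In the acetyl member the partner is `[CH2-:2]/[N+:3](C)=[CH:10]\[C:9](C)=[O:4]`, and in the vinyl member it is `C=C/[CH:10]=[N+:3](\[CH2-:2])C`. C10 gains a bond in the reaction, C10-C1, so the varied group sits directly on a reacting atom. Two questions are open. What does this exchange do to the barrier? And what happens at the transition state, at C10 and at the other end of the chain?

Start with the barrier. Throughout, the level is ωB97M-V/def2-TZVP//B3LYP-D3(BJ)/def2-SVP in the gas phase, the energies are given in electronic energy and a barrier is counted from the separated molecules, unless something else is named. In the calculation, from the acetyl member to the vinyl member the barrier in electronic energy above the separated molecules at ωB97M-V/def2-TZVP//B3LYP-D3(BJ)/def2-SVP in the gas phase goes down by 5.2 kcal/mol, from 5.1 kcal/mol to -0.1 kcal/mol. Beside this stands a second comparison, in which the barrier in electronic energy above the separated molecules at B3LYP-D3(BJ)/def2-SVP in the gas phase for the vinyl member, -2.3 kcal/mol, is lower than that for the acetyl member, 1.8 kcal/mol.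

Now the transition state, bond by bond. The group stands on C10. The next bond to ask about is C10-C1. How long is it in each member? In the optimised structures, C10-C1 at the transition state of the vinyl member, 2.72 Å, is longer than that bond at the transition state of the acetyl member, 2.60 Å.

C2 lies at the other end of the chain, two bonds from C10 through N3. What about its new bond, C2-C5? Here C2-C5 at the transition state of the acetyl member, 2.36 Å, is shorter than that bond at the transition state of the vinyl member, 2.45 Å. Within each structure, C2-C5 at the transition state of the acetyl member, 2.36 Å, is shorter than C10-C1, 2.60 Å, and C10-C1 at the transition state of the vinyl member, 2.72 Å, is longer than C2-C5, 2.45 Å.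

How far have the bonds come, and how evenly? By bond order is meant the Wiberg bond order in the IAO basis, at B3LYP-D3(BJ)/def2-SVP. The transition state is early in both members, and the two members are about the same in the mean share of their change in bond order that the two forming bonds have made and the synchronicity, all at the transition state.

Where does the step end? Each member closes its ring with the varied group still on C10. For the two products, the reaction energy in electronic energy between the separate, relaxed molecules of the two sides at ωB97M-V/def2-TZVP//B3LYP-D3(BJ)/def2-SVP in the gas phase for the vinyl member, -89.5 kcal/mol, is lower than that for the acetyl member, -78.1 kcal/mol.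

Which C2-C5 distance at the transition state goes with which barrier?

In this pair the lower barrier in electronic energy above the separated molecules at ωB97M-V/def2-TZVP//B3LYP-D3(BJ)/def2-SVP in the gas phase goes with the longer C2-C5 distance at the transition state.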